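Question: for the addition of `[O-:1][N+:8]#[C:3]C(F)(F)F` to `O=[N+]([O-])/[CH:7]=[CH:4]/C(F)(F)F`, which number is meant by the barrier, and on which choices does it depend?

The bonds change within a ring of five atoms: O1, N8 and C3 of the first molecule, C7 and C4 of the second. The labelled reaction is `FC(F)(F)[C:3]#[N+:8][O-:1].O=[N+]([O-])/[CH:7]=[CH:4]/C(F)(F)F>>O=[N+]([O-])[C@@H:7]1[C:3](C(F)(F)F)=[N:8][O:1][C@H:4]1C(F)(F)F`. In the reactant drawn as `FC(F)(F)[C:3]#[N+:8][O-:1]`, C3 carries a trifluoromethyl group and O1 bears the formal negative charge beside a positive N8. In `O=[N+]([O-])/[CH:7]=[CH:4]/C(F)(F)F`, C7 carries the nitro group and C4 a trifluoromethyl group. Two bonds form, C3-C7 and O1-C4. C3-N8 drops to a double bond and C7-C4 drops to a single bond. The product `O=[N+]([O-])[C@@H:7]1[C:3](C(F)(F)F)=[N:8][O:1][C@H:4]1C(F)(F)F` is a ring with the nitro group on C7.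

One saddle point links the two sides. How high does it lie, from which starting point is that height counted, and what does each method say on the same geometries?

A convention comes before any value: energies are given in electronic energy at ωB97M-V/def2-TZVP//B3LYP-D3(BJ)/def2-SVP in the gas phase, unless something else is named, and a barrier is counted from the separated molecules. Under this convention the calculation finds a barrier in electronic energy above the separated molecules at ωB97M-V/def2-TZVP//B3LYP-D3(BJ)/def2-SVP in the gas phase that comes to 10.9 kcal/mol.

The starting point of the count is the next choice. The two molecules form a complex ahead of the saddle point, and from that zero the same saddle point has a barrier in electronic energy above the complex of the two partners at ωB97M-V/def2-TZVP//B3LYP-D3(BJ)/def2-SVP in the gas phase that comes to 14.3 kcal/mol. At the level of the geometry, counted from the complex of the two partners the barrier in electronic energy at B3LYP-D3(BJ)/def2-SVP in the gas phase is 5.7 kcal/mol higher than counted from the separated molecules. The depth of the complex is no sharp number here: in a double-zeta basis close partners borrow each other's basis functions, and that lowers both the complex and the transition state by a few kcal/mol against the separated molecules.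

Now the method. Keeping every structure fixed, on the geometries optimised at B3LYP-D3(BJ)/def2-SVP, the saddle point's and those of the minima on both sides, the barrier in electronic energy above the separated molecules in the gas phase comes to 6.4 kcal/mol at B3LYP-D3(BJ)/def2-SVP, 10.8 kcal/mol at B3LYP-D3(BJ)/def2-TZVP, 13.6 kcal/mol at M06-2X/def2-TZVP, 10.2 kcal/mol at PBE0-D3(BJ)/def2-TZVP and 10.9 kcal/mol at ωB97M-V/def2-TZVP. Each of these can be set against the geometry's own level. For the same functional, in electronic energy in the gas phase, the change from B3LYP-D3(BJ)/def2-SVP to B3LYP-D3(BJ)/def2-TZVP//B3LYP-D3(BJ)/def2-SVP raises the barrier, counted from the separated molecules, by 4.5 kcal/mol. With a second functional, in electronic energy in the gas phase, the change from B3LYP-D3(BJ)/def2-SVP to PBE0-D3(BJ)/def2-TZVP//B3LYP-D3(BJ)/def2-SVP raises the barrier, counted from the separated molecules, by 3.9 kcal/mol. With a third, in electronic energy in the gas phase, the change from B3LYP-D3(BJ)/def2-SVP to M06-2X/def2-TZVP//B3LYP-D3(BJ)/def2-SVP raises the barrier, counted from the separated molecules, by 7.3 kcal/mol.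

The medium remains, with two solvents and two continuum models for each. For acetonitrile, going from the gas phase to a conductor-like polarizable continuum model of acetonitrile at B3LYP-D3(BJ)/def2-SVP, in electronic energy, raises the barrier, counted from the separated molecules, by 1.3 kcal/mol. In the other model of that solvent, going from the gas phase to the SMD (solvation model based on density) continuum model of acetonitrile at B3LYP-D3(BJ)/def2-SVP, in electronic energy, raises the barrier, counted from the separated molecules, by 1.1 kcal/mol. For toluene, going from the gas phase to a conductor-like polarizable continuum model of toluene at B3LYP-D3(BJ)/def2-SVP, in electronic energy, moves the barrier, counted from the separated molecules, by 0.7 kcal/mol, which counts as about the same. With the remaining model, going from the gas phase to the SMD (solvation model based on density) continuum model of toluene at B3LYP-D3(BJ)/def2-SVP, in electronic energy, raises the barrier, counted from the separated molecules, by 1.4 kcal/mol.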